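`COC(=O)[C:1]1=[C:3](C)[CH2:5][S@:4](=O)[O:6][CH2:8]1>>COC(=O)[C:1]([C:3](C)=[CH2:5])=[CH2:8].O=[S:4]=[O:6]`

`C[C:3]1=[C:1](c2ccco2)[CH2:8][O:6][S@@:4](=O)[CH2:5]1>>C[C:3]([C:1](c1ccco1)=[CH2:8])=[CH2:5].O=[S:4]=[O:6]`

The two reactions drawn here belong to one class: read from left to right, each is a retro-hetero-Diels-Alder loss of sulfur dioxide from a sultine to a diene.

The methoxycarbonyl member and the 2-furyl member share one ring and one set of bond changes. Each starts from a six-membered ring, read round as C1, C3, C5, S4, O6 and C8, with a double bond between C1 and C3, a methyl group on C3 and a second oxygen on S4, outside the ring. In both, C5-S4 breaks and C8-O6 breaks, and no new bond joins atoms that were apart. Along the carbon chain, C1-C3 drops to a single bond, while C3-C5 and C1-C8 each rise to a double bond. O6-S4 also rises to a double bond. The one group that differs stands on C1: a methoxycarbonyl group in the methoxycarbonyl member, attached through its carbonyl carbon, and a 2-furyl ring in the 2-furyl member, attached through the ring carbon next to the ring oxygen. C1 keeps its three neighbours; it is directly bonded to C8, the carbon that parts from O6. The products are sulfur dioxide, which holds S4, O6 and the outer oxygen, and an open-chain diene with the methyl group on C3 and the varied group on C1.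

The zero of both barriers is the reactant at its lowest located minimum; gaps of 1.0 kcal/mol or less are left uncalled; electronic energy and the level B3LYP-D3(BJ)/def2-SVP apply to every barrier here; the energies in both media rest on the geometries optimised in the gas phase.

In the gas phase, the methoxycarbonyl member has a barrier of 18.9 kcal/mol and the 2-furyl member one of 22.5 kcal/mol: the methoxycarbonyl member has the lower barrier, by 3.6 kcal/mol.

The methoxycarbonyl member comes to a barrier of 19.5 kcal/mol in a conductor-like polarizable continuum model of toluene, the 2-furyl member to one of 22.6 kcal/mol; the gap is 3.1 kcal/mol, and the lower barrier is the methoxycarbonyl member's.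

Between the gas phase and the conductor-like model of toluene the two barriers move by +0.6 kcal/mol (the methoxycarbonyl member) and +0.1 kcal/mol (the 2-furyl member); with its sign, as the 2-furyl member's barrier less the methoxycarbonyl member's, the gap reads +3.6 kcal/mol and then +3.1 kcal/mol: a move of 0.5 kcal/mol.

Over 306 counted pairs, made of 266 reactions of this class, barriers move by 0.3 kcal/mol in the median, gaps by 0.2 kcal/mol, each taken without its sign; in eight of ten pairs the gap moves by 0.5 kcal/mol at most; the order that is called in the gas phase, in 158 pairs, stands in the conductor-like model of toluene in 148, is turned round in none and is too close to call in 10; this pair is one of those counted.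

With a further pair of the class in view, the gap in the gas phase carries over to the conductor-like model of toluene as it is, within 0.5 kcal/mol in eight cases of ten; the barriers themselves move somewhat further: 0.3 kcal/mol in the median against 0.2 kcal/mol, less than twice as far; the 0.5 kcal/mol comes from the spread of the gaps' moves and says nothing of the error of the continuum model.

For this pair the gap's move is 0.5 kcal/mol: within the 0.5 kcal/mol that covers eight cases of ten; the pair's order holds: the methoxycarbonyl member has the lower barrier in the gas phase and in the conductor-like model of toluene.

How often such an estimate holds was counted on some computed cases of the class; for further cases it may hold less often.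

Each member's transition state is the exo one; the endo paths are not compared here.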